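`C/[C:7](O[CH:8]=[O:4])=[CH:13]\N>>C[C@@:7]12O[C@@H:8]1[O:4][C@H:13]2N` goes on the left half of the board, `[H]/[N:5]=[CH:6]/[O:2][CH2:10][CH:14]=O>>O=[C:14]([NH:5][CH:6]=[O:2])[CH3:10]` on the right half. How near to each other do the barriers lie for the closure of a four-membered ring in an amino-substituted enol formate and for the carbon-to-carbon hydrogen shift in an imidate-bearing aldehyde, in electronic energy at one end of the series and in free energy at the other?

We start on the left, with the first reaction. The reactant `C/[C:7](O[CH:8]=[O:4])=[CH:13]\N` is an open chain. At its centre stands the alkene carbon C7, which carries a methyl group, an ester oxygen and the double bond to C13. C13 bears one hydrogen and the amino group. The ester oxygen leads on to the formyl carbon C8, which holds one hydrogen and the carbonyl oxygen O4. We have, then, a formate ester of an enol whose alkene end is also an enamine. Counting bonds to hydrogen off the drawing, we get three in the methyl group, one on C13, two in the amino group and one on C8, seven in all.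

Two bonds form here and none breaks. C7-C8 forms between the alkene carbon and the formyl carbon. C13-O4 forms between the amino-bearing carbon and the carbonyl oxygen. C7-C13 drops to a single bond, and C8-O4 drops to a single bond. At the saddle point the reacting atoms C7, C8, O4 and C13 form a ring of four atoms. In the product `C[C@@:7]12O[C@@H:8]1[O:4][C@H:13]2N` we see two rings that were absent at the start. One has three members: C7, the former ester oxygen and C8. The other has four members: C7, C8, O4 and C13. The two rings share the bond between C7 and C8. Every hydrogen sits on the atom where it started, and the methyl and amino groups come through untouched.

Now the right half, the second reaction. The reactant `[H]/[N:5]=[CH:6]/[O:2][CH2:10][CH:14]=O` is again an open chain. N5 bears one hydrogen and a double bond to C6, and C6 holds one hydrogen and a single bond to O2. O2 is tied to the methylene carbon C10, and C10 to the aldehyde carbon C14, which carries its carbonyl oxygen and the hydrogen H14. We are looking at an imidate ester whose alkyl part ends in an aldehyde. The bonds to hydrogen are one on N5, one on C6, two on C10 and one on C14, five in all.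

Here two bonds form and two break. O2-C10 breaks, which frees the methylene carbon from the oxygen. C14-H14 breaks and C10-H14 forms: the aldehyde hydrogen passes to the neighbouring carbon. N5-C14 forms, and the nitrogen takes the place that H14 left on C14. N5-C6 drops to a single bond, and C6-O2 rises to a double bond. At the saddle point the reacting atoms N5, C6, O2, C10, H14 and C14 form a ring of six atoms. The product `O=[C:14]([NH:5][CH:6]=[O:2])[CH3:10]` has no ring. C10 has become a methyl group, C14 is the carbonyl carbon of an acetyl group, and C6 with O2 is a formyl group. N5, still with its hydrogen, joins the two carbonyl carbons.

Side by side, the drawings have things in common. Each reactant is an open chain with one nitrogen and two oxygens, each holds a carbon with one hydrogen between two heteroatoms, and each makes two new bonds. They part in much else. On the left two rings appear and nothing is cut; on the right the chain is cut at one place, rejoined at another and stays open. On the left a carbonyl group disappears; on the right a new one arrives. On the left the nitrogen stands aside in its amino group; on the right the nitrogen is one of the atoms that make a new bond. The left has its methyl group from the start, the right makes one.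

Read off the board, in the second reaction a hydrogen is among the atoms whose bonds form or break, in the first reaction none is; both start from one molecule and end as one. Each barrier is counted from the minimum at the reactant end of the path; all stand at ωB97M-V/def2-TZVP on geometries from B3LYP-D3(BJ)/def2-SVP in the gas phase. A frequency calculation at B3LYP-D3(BJ)/def2-SVP gives the zero-point and thermal terms; the temperature is 298.15 K. The first reaction's barrier in kcal/mol: electronic energy 55.4; with zero-point energy 53.9; enthalpy 53.3; free energy (harmonic, 1 atm) 55.4; free energy (low modes after Grimme, 1 M) 54.8. For the second reaction, in kcal/mol: 56.3 in electronic energy, 53.8 with zero-point energy, 53.2 as an enthalpy, 54.8 as a free energy (harmonic, 1 atm), 54.6 as a free energy (low modes after Grimme, 1 M). From 1 atm to 1 M neither free-energy barrier moves: in each reaction one species becomes one saddle point. Apart from the standard state, the last step moves the first reaction's barrier by about -0.6 and the second's by about -0.1 kcal/mol: the low modes' treatment after Grimme.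

For the closure of the bicycle the calculation finds that the first reaction's zero-point step, -1.5 kcal/mol, lies between the first and the last tenth of the 2,894 reactions from one molecule with no hydrogen among the atoms whose bonds form or break, whose changing bonds close a ring of four: median -1.9, first and last tenth -3.3 and -0.8 kcal/mol. On the side of the aldehyde hydrogen, among the 830 reactions from one molecule, where a hydrogen goes from carbon to carbon, the zero-point step has a median of -3.7 and its first and last tenth at -5.2 and -2.7 kcal/mol: the second reaction's, -2.5 kcal/mol, lies above the last. Placing the computed ring closure beside the hydrogen shift, we see that zero-point energy shifts the second reaction's barrier by -2.5 and the first reaction's by -1.5 kcal/mol; 1.0 kcal/mol lies between the two steps, and the lower one is the second reaction's. Turning to the bonds to hydrogen that we counted on the board, the first reaction has seven modes above 2,500 cm-1 in the reactant and seven at the saddle point; the second has five and four; in both the first count equals the number of bonds to hydrogen atoms. C14-H14 is the one among them that breaks, and the modes above 2,500 cm-1 move the first reaction's barrier by -0.1 and the second's by -3.7 kcal/mol: the second reaction's part is the lower by 3.6 kcal/mol; all other modes together move the first's by -1.4 and the second's by +1.2 kcal/mol. With the ring closure on one side and the carbon-to-carbon hydrogen shift on the other, as in 79 of 100 pairs of this kind, the reaction with a hydrogen among the atoms whose bonds form or break has the lower zero-point step. The modes above 2,500 cm-1 are the stretches of the bonds to hydrogen; in the second reaction the hydrogen whose bond breaks has no such stretch at the saddle point, and that stretch's zero-point energy comes off the barrier. Back at the two drawings, the bicycle on the left and the open imide on the right, the two barriers lie within 1.0 kcal/mol of each other at both ends of the series, in electronic energy and in free energy (low modes after Grimme, 1 M).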